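`CO/[CH:4]=[CH:7]/[CH:8]=[CH:6]/COC/[CH:9]=[CH:3]/F`

Start with what sits on the reacting carbons. C4 carries a methoxy group and C3 carries a fluorine, while C6 and C9 each carry a methylene of the tether, and those two methylenes are joined through one ether oxygen. The reaction as drawn is `CO/[CH:4]=[CH:7]/[CH:8]=[CH:6]/COC/[CH:9]=[CH:3]/F>>CO[C@@H:4]1[CH:7]=[CH:8][C@@H:6]2COC[C@H:9]2[C@@H:3]1F`.

The step drawn here, read from left to right, is an intramolecular Diels-Alder reaction.

Two bonds form, C4-C3 and C6-C9. C3-C9, C4-C7 and C8-C6 each drop to a single bond, and C7-C8 rises to a double bond. The product holds a six-membered carbon ring fused to a five-membered ring that contains the oxygen, with the methoxy group and the fluorine on neighbouring ring carbons. At the saddle point the ring fusion is trans.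

How high is the barrier to this closure? And which number deserves that name, when one saddle point can be quoted in several kinds of energy and from more than one starting point?

Unless something else is named, barriers are counted from the reactant at its lowest located minimum and given in electronic energy, in the gas phase, at ωB97M-V/def2-TZVP//B3LYP-D3(BJ)/def2-SVP. The saddle point stands at a 30.4 kcal/mol barrier at ωB97M-V/def2-TZVP//B3LYP-D3(BJ)/def2-SVP in the gas phase, in electronic energy, above the reactant at its lowest located minimum. Next along the line comes a 30.8 kcal/mol barrier at ωB97M-V/def2-TZVP//B3LYP-D3(BJ)/def2-SVP in the gas phase, in electronic energy with zero-point energy, above the reactant at its lowest located minimum. Then comes a 29.7 kcal/mol barrier at ωB97M-V/def2-TZVP//B3LYP-D3(BJ)/def2-SVP in the gas phase, in enthalpy, above the reactant at its lowest located minimum. Beyond it stands a 33.9 kcal/mol barrier at ωB97M-V/def2-TZVP//B3LYP-D3(BJ)/def2-SVP in the gas phase, in free energy (harmonic, 1 atm), above the reactant at its lowest located minimum. Seen from the method used for the geometries, the barrier, counted from the reactant at its lowest located minimum, rises by 3.5 kcal/mol when free energy (harmonic, 1 atm) takes the place of electronic energy at B3LYP-D3(BJ)/def2-SVP in the gas phase. A different treatment of the soft vibrations gives a 32.8 kcal/mol barrier at ωB97M-V/def2-TZVP//B3LYP-D3(BJ)/def2-SVP in the gas phase, in free energy (low modes after Grimme, 1 atm), above the reactant at its lowest located minimum.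

A standard state is the reference pressure or concentration to which a free energy is tied. Moved to the other reference, the harmonic count comes to a 33.9 kcal/mol barrier at ωB97M-V/def2-TZVP//B3LYP-D3(BJ)/def2-SVP in the gas phase, in free energy (harmonic, 1 M), above the reactant at its lowest located minimum. Its partner with the soft vibrations treated apart is a 32.8 kcal/mol barrier at ωB97M-V/def2-TZVP//B3LYP-D3(BJ)/def2-SVP in the gas phase, in free energy (low modes after Grimme, 1 M), above the reactant at its lowest located minimum.

All these figures share their zero. Where does the path itself start? Its reactant end is a minimum too, and that makes a starting point of its own. The calculation places the saddle point at a 26.7 kcal/mol barrier at ωB97M-V/def2-TZVP//B3LYP-D3(BJ)/def2-SVP in the gas phase, in electronic energy, above the minimum at the reactant end of the path.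

Where does the step lead? The step shows a -34.5 kcal/mol reaction energy at ωB97M-V/def2-TZVP//B3LYP-D3(BJ)/def2-SVP in the gas phase, in electronic energy, between the minima at the two ends of the path. The geometry method gives a -29.0 kcal/mol reaction energy at B3LYP-D3(BJ)/def2-SVP in the gas phase, in electronic energy, between the minima at the two ends of the path.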